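You have two new bonds to find, and the labels in this drawing name them: `C[C:8]#[N+:9][CH2-:1].C[C:4]#[C:3]c1ccccc1F>>C[C:8]1=[N:9][CH2:1][C:4](C)=[C:3]1c1ccccc1F`. As drawn, from left to right, this step is a 1,3-dipolar cycloaddition of a nitrile ylide to an alkyne.

The bonds to be made are C8-C3 and C1-C4, so what does each partner bring to them? The first molecule is `[CH2-:1][N+:9]#[C:8]C`, whose reacting chain runs from C8 through N9 to C1. C8 carries a methyl group and a triple bond to N9, N9 bears the formal positive charge, and C1 is a methylene end with the formal negative charge.

And the second molecule? It is the alkyne `C[C:4]#[C:3]c1ccccc1F`, with C3 and C4 joined by a triple bond. C4 carries a methyl group, and C3 carries an ortho-fluorophenyl group.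

Which end meets which? C8 bonds to C3, the aryl-bearing carbon, and C1 bonds to the methyl-bearing C4.

What is new in the product, `C[C:8]1=[N:9][CH2:1][C:4](C)=[C:3]1c1ccccc1F`? It is a neutral five-membered ring of C8, N9, C1, C4 and C3. C8 now has a double bond to N9, C3-C4 drops to a double bond, and C1 is a ring methylene between N9 and C4.

In this class two molecules meet at the saddle point; its barriers here are measured from the separated molecules, at B3LYP-D3(BJ)/def2-SVP, on that level's own geometries and harmonic frequencies, each gas ideal at 1 atm, 298.15 K. A Gibbs free energy of activation adds to the electronic barrier the changes in zero-point energy, thermal enthalpy and, times minus the temperature, entropy. In free energy the barrier of this step reads 18.7 kcal/mol, in electronic energy 5.2 kcal/mol: they differ by the correction, +13.5 kcal/mol. By itself the entropy term is +13.0 kcal/mol: two molecules that moved freely are one unit at the saddle point, and that motion is now vibration. Four in five of 167 counted steps of the class show a correction from +11.6 kcal/mol to +13.7 kcal/mol, median +12.6 kcal/mol; this step's correction lies inside that range. An estimate for a further step of the class: its electronic barrier and 12.6 kcal/mol on top, give or take 1.1 kcal/mol; at least four counted steps in five bear that out. This step's own sum, 17.8 kcal/mol, misses the computed 18.7 kcal/mol by 0.9 kcal/mol: inside the margin.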